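How far along its path does the saddle point of this step lie, and does the step go with its class?

Let us begin at the drawing, with the groups that sit on the reacting atoms: `C[C:7](=[O:1])[O:5][C@:4](C)(c1ccccc1)[CH3:9]>>C[C:7]([OH:1])=[O:5].C[C:4](c1ccccc1)=[CH2:9]`. The reactant, `C[C:7](=[O:1])[O:5][C:4](C)([CH3:9])c1ccccc1`, is an ester. On its acid side stands C7, the carbonyl carbon, which bears a methyl group, the doubly bonded O1 and the singly bonded O5. On its alcohol side, O5 is joined to C4. Besides O5, this carbon carries three carbon groups: a phenyl ring, a methyl group, and a second methyl group whose carbon is labelled C9. C4 has no hydrogen of its own. H9 is one of the three hydrogens on C9. The phenyl ring sits directly on C4, one atom away from both O5 and C9.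

The step drawn here, read from left to right, is an ester pyrolysis (syn elimination of an acid from a carboxylic or carbonic ester).

On the right of the arrow stand two molecules. The first, `C[C:7](=[O:5])[OH:1]`, is acetic acid. The second, `[CH2:9]=[C:4](C)c1ccccc1`, is an alkene with the phenyl ring and a methyl group on C4 and a methylene end at C9. To get from one side to the other, H9 moves from C9 to O1: the H9-C9 bond breaks and the new H9-O1 bond forms. The C4-O5 bond breaks as well, and this parts the acid fragment from the carbon skeleton that bears the phenyl ring. C9-C4 rises to a double bond, and that is the alkene of the second product. O5-C7 rises to a double bond and C7-O1 drops to a single bond. In the acid, O1 is the hydroxyl oxygen, carrying the former H9, and O5 is the carbonyl oxygen. The methyl group on C7 stays where it is, and so do the phenyl and methyl groups on C4. The reacting atoms are H9, O1, C7, O5, C4 and C9, and at the saddle point they form a ring of six atoms.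

How far have the forming and breaking bonds come at that saddle point, and where does this put the step among its class?

A bond's progress is the share made of its change in Wiberg bond order from end to end of the path; the energies, electronic, in the gas phase, at B3LYP-D3(BJ)/def2-SVP, count from the minimum at the reactant end of the path. The step has a barrier of 37.9 kcal/mol and a reaction energy of +7.4 kcal/mol. The saddle point in numbers: H9-O1 1.42 Å (bond order 0.29), H9-C9 1.24 Å (bond order 0.56) and C4-O5 2.23 Å (bond order 0.21). On the mean the three forming and breaking bonds have come 51% of their way at the saddle point; the 208 steps of its class computed alike show a median of 53%, eight of ten between 50% and 55%: this step lies at the lower edge of that span, within a point of its end. These steps split at their median reaction energy, +8.8 kcal/mol: the less uphill half has its saddle points at a median of 52%, the other half at 53%: within a point of each other: in this class the two halves do not part; this step is of the less uphill half. Taken class by class, 154 classes computed alike: the classes' saddle points lie at a median of 26% in the third with the most downhill median reaction energies (-108.0 kcal/mol to -35.0 kcal/mol), 39% in the middle third, 51% in the third at the uphill end (-10.0 kcal/mol to +38.3 kcal/mol); this step's class, at +8.8 kcal/mol, belongs to the last third; for related steps textbooks know this direction, the more downhill the earlier the saddle point, as the Hammond postulate. In this step's class the bonds have come within 3 points of the class's median in eight of ten or more of the steps: so much to allow for on a next step of the class.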